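Question: which bonds change in the step `C(Nc1ccc(F)cc1)[C@H]1CN(C(Cc2[c:8]c(ncc2)OC[CH:2]=[CH2:3])=O)CC12CN(C2)c1cc(F)cc(F)c1>>c1c(cc(cc1F)N1CC2(C1)[C@H](CN(C(=O)Cc1[c:8]3c(ncc1)OC[CH:2][CH2:3]3)C2)CNc1ccc(F)cc1)F`, and how high is its barrier?

Answer: in the reactant, C8 is the radical carbon of the pyridine ring and bears no hydrogen. It lies between two ring carbons: one carries the oxygen of the allyl ether, the other carries the methylene group of the amide side chain. That oxygen is joined to a methylene group, which carries C2, and C2 is double-bonded to the terminal carbon C3. C2 bears one hydrogen, and C3 bears two. The change drawn is a closure of a six-membered ring by an aryl radical on an allyl group. C3-C8 is the new bond, and C3-C2 drops to a single bond. The radical carbon of the product is C2. The new ring in the product is fused to the pyridine ring and holds the ether oxygen.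

How far apart are C3 and C8 at the saddle point, and how long is C3-C2 there? The calculation places C3-C8 at 2.31 Å at the saddle point, with C3-C8 at 1.51 Å at the end of the path. The bond between the two alkene carbons appears as C3-C2 at 1.32 Å at the reactant end of the path, C3-C2 at 1.35 Å in the transition state and C3-C2 at 1.48 Å at the path's product end.

How high does the barrier lie, and where does the step end? For the energies, gas-phase electronic energy is meant, counted from the minimum at the start of the path. Behind both energies and geometries stands a neural network potential, OrbMol v2. The ring closure has a barrier of 7.9 kcal/mol. The step comes with a reaction energy of -37.4 kcal/mol, from the first minimum to the last. The path was followed from one starting conformer. The potential imitates ωB97M-V with def2-TZVPD.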